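`Cc1cc(-c2ccoc2)c[c:5]([N:9]=[N+:6]=[N-:2])[n:8]1`

The bond to make is N8-N2, in `Cc1cc(-c2ccoc2)c[c:5]([N:9]=[N+:6]=[N-:2])[n:8]1>>Cc1cc(-c2ccoc2)c[c:5]2[n:9][n:6][n:2][n:8]12`. N8 is the ring nitrogen next to C5, and N2 is the end atom of the azide chain that hangs on C5 through N9 and N6. No bond is drawn as breaking. The methyl group and the furan ring stand on other ring carbons, and the arrow leaves them as they are. Both sides contain the same atoms, and the product carries one new five-membered ring, fused to the old one.

The step drawn here, read from left to right, is an azide-tetrazole ring closure.

Anyone planning to make this compound has some plain questions. How high is the climb from the open form to the closed one? When somebody quotes "the barrier", which number do they mean, given that one saddle point can be quoted in several ways? And where does the closed form end up relative to the open one?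

To keep the figures straight, unless the sentence names something else, read every energy as electronic energy at ωB97M-V/def2-TZVP on geometries from B3LYP-D3(BJ)/def2-SVP in the gas phase and every barrier as measured from the minimum at the reactant end of the path. Bare electronic energy is the place to start, and here the step has a barrier that comes to 19.4 kcal/mol above the minimum at the reactant end of the path, in electronic energy at ωB97M-V/def2-TZVP//B3LYP-D3(BJ)/def2-SVP in the gas phase. With zero-point energy included, the calculation arrives at a barrier that comes to 19.0 kcal/mol above the minimum at the reactant end of the path, in electronic energy with zero-point energy at ωB97M-V/def2-TZVP//B3LYP-D3(BJ)/def2-SVP in the gas phase. Enthalpy is the next kind on the way, and there the step shows a barrier that comes to 18.3 kcal/mol above the minimum at the reactant end of the path, in enthalpy at ωB97M-V/def2-TZVP//B3LYP-D3(BJ)/def2-SVP in the gas phase.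

Then comes the kind of number that goes into a rate equation. The free energy of activation is the free energy of the saddle point minus the free energy of the starting minimum. The plain version of it comes out as a barrier that comes to 20.4 kcal/mol above the minimum at the reactant end of the path, in free energy (harmonic, 1 atm) at ωB97M-V/def2-TZVP//B3LYP-D3(BJ)/def2-SVP in the gas phase. Changing the standard state leads to a barrier that comes to 20.4 kcal/mol above the minimum at the reactant end of the path, in free energy (harmonic, 1 M) at ωB97M-V/def2-TZVP//B3LYP-D3(BJ)/def2-SVP in the gas phase. The low vibrational modes can also be handled another way, and that treatment brings a barrier that comes to 19.9 kcal/mol above the minimum at the reactant end of the path, in free energy (low modes after Grimme, 1 atm) at ωB97M-V/def2-TZVP//B3LYP-D3(BJ)/def2-SVP in the gas phase. Its partner at the other standard state is a barrier that comes to 19.9 kcal/mol above the minimum at the reactant end of the path, in free energy (low modes after Grimme, 1 M) at ωB97M-V/def2-TZVP//B3LYP-D3(BJ)/def2-SVP in the gas phase.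

Every one of these figures belongs to one and the same saddle point, so a quoted barrier needs its kind of energy beside it.

Where does the step lead? The step has a reaction energy that comes to -5.8 kcal/mol between the minima at the two ends of the path, in electronic energy at ωB97M-V/def2-TZVP//B3LYP-D3(BJ)/def2-SVP in the gas phase. It also has a reaction energy that comes to -0.8 kcal/mol between the minima at the two ends of the path, in electronic energy at B3LYP-D3(BJ)/def2-SVP in the gas phase.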